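Given `Cl[C:3]([CH:9]=[CH2:5])=[CH2:7].CN(C)C(=O)C[CH:6]=[O:8]>>CN(C)C(=O)C[C@H:6]1[CH2:7][C:3](Cl)=[CH:9][CH2:5][O:8]1`, the forecaster thought of a diene adding across the carbonyl group of an aldehyde.

As drawn, from left to right, this step is a hetero-Diels-Alder reaction of a diene with a heterodienophile.

Partner A is `[CH2:5]=[CH:9][C:3](=[CH2:7])Cl`, which bears C3, C5, C7 and C9, and partner B is `CN(C)C(=O)C[CH:6]=[O:8]`, which bears C6 and O8. The drawing shows what has to happen. Two bonds form, C7-C6 and C5-O8, and a six-membered ring closes. C3-C9 rises to a double bond, while C7-C3, C9-C5 and C6-O8 each drop to a single bond. The chlorine stays on C3, and the dimethylamide group stays on the methylene attached to C6.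

How would the two new bonds compare? The forecaster reasoned that the chlorine on C3 should make C7 the more nucleophilic end of the diene. The forecaster thought that the methylene behind C6 should make the carbonyl carbon more electrophilic. It reasoned that C7-C6 should therefore be the stronger interaction and the shorter bond at the transition state. The forecaster expected C5-O8 to be long there. The forecaster concluded that the transition state as a whole should sit midway along the path and count as central.

How high should the barrier be? The forecaster assumed that a plain aldehyde and a diene without activation should face an enthalpic barrier. The forecaster argued that joining two molecules into one rigid transition state should add an entropic penalty. The forecaster expected both costs to enter the free-energy barrier.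

How long are the two forming bonds at the saddle point? The calculation locates that point with a single imaginary frequency of 555i cm-1. The optimised structure has C7-C6 at 2.02 Å at the transition state. The forecast of 2.06 Å for C7-C6 came out 0.04 Å too long, which counts as a hit. For the carbon-oxygen bond, the same structure has C5-O8 at 2.07 Å. The forecast of 2.38 Å for C5-O8 came out 0.31 Å too long. The closed ring ends up with C7-C6 at 1.53 Å at the product end of the path and C5-O8 at 1.41 Å.

By bond order is meant the Wiberg bond order in the IAO basis, by charge the IAO charge, at B3LYP-D3(BJ)/def2-SVP. How far have the bonds come at the saddle point? The new bonds carry a C7-C6 bond order of 0.48 at the transition state and a C5-O8 bond order of 0.33. In the diene framework the structure has a C3-C9 bond order of 1.37, a C7-C3 bond order of 1.39 and a C9-C5 bond order of 1.50. The old carbonyl bond stands at a C6-O8 bond order of 1.43. C7-C6 has made 49% of its change in bond order, and C5-O8 has made 33% of its change in bond order. The two forming bonds have made 41% of their change in bond order on average, and the structure has a synchronicity of 0.82 at the transition state. At the transition state, C5-O8 is less advanced than C7-C6. The path runs in one stage. The blind forecast that the transition state would be central holds: this is a central transition state.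

How do the frontier orbitals of the two partners line up? The gap from the HOMO of partner A to the LUMO of partner B at B3LYP-D3(BJ)/def2-SVP, 5.5 eV, and the gap from the HOMO of partner B to the LUMO of partner A at B3LYP-D3(BJ)/def2-SVP, 5.6 eV, are about the same. Charge flow between them comes next: partner A has given up 0.22 e of charge at the transition state, and partner B has taken up 0.22 e of charge at the transition state.

What remains is the energy. The setting, unless another is named: free energy (harmonic, 1 M), ωB97M-V/def2-TZVP//B3LYP-D3(BJ)/def2-SVP, the gas phase, with a barrier measured from the separated molecules. Across the step as a whole, the calculation has a reaction energy of -12.9 kcal/mol at ωB97M-V/def2-TZVP//B3LYP-D3(BJ)/def2-SVP in the gas phase, in free energy (harmonic, 1 M), between the separate, relaxed molecules of the two sides. The cost of reaching the saddle point comes in parts. The electronic distortion energy of partner A at B3LYP-D3(BJ)/def2-SVP in the gas phase, 25.8 kcal/mol, is larger than that of partner B, 14.1 kcal/mol. Set against that stands an electronic interaction energy of -19.8 kcal/mol between the two distorted partners at the transition state at B3LYP-D3(BJ)/def2-SVP in the gas phase. The 25.8 kcal/mol of electronic energy to distort partner A, the 14.1 kcal/mol of electronic energy to distort partner B and the electronic interaction energy of -19.8 kcal/mol between them add up to the barrier of 20.1 kcal/mol in electronic energy above the separated molecules at B3LYP-D3(BJ)/def2-SVP in the gas phase. The climb in free energy comes out as a barrier of 38.5 kcal/mol at ωB97M-V/def2-TZVP//B3LYP-D3(BJ)/def2-SVP in the gas phase, in free energy (harmonic, 1 M), above the separated molecules. The blind forecast of 33.0 kcal/mol for the barrier in free energy (harmonic, 1 M) above the separated molecules at ωB97M-V/def2-TZVP//B3LYP-D3(BJ)/def2-SVP in the gas phase came out 5.5 kcal/mol too low.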